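`CC(=O)N(C)c1ccc(-[c:6]2[n:7][n:3][n:4](C)[n:8]2)o1`

Which bonds have to be made and broken among C6, N7, N3 and N4? Read them off the reaction as drawn: `CC(=O)N(C)c1ccc(-[c:6]2[n:7][n:3][n:4](C)[n:8]2)o1>>CC(=O)N(C)c1ccc([C:6]#[N+:8][N-:4]C)o1.[N:7]#[N:3]`. As drawn, from left to right, this step is a loss of dinitrogen from a 2-substituted tetrazole to a nitrile imine. What is the reacting ring? It is a tetrazole of five atoms, four nitrogens and one carbon, and you walk round it as C6, N7, N3, N4, N8 and back to C6. N4 carries a methyl group. C6 carries a furan, joined through a carbon next to the furan oxygen. The other carbon next to that oxygen holds an amide nitrogen, and that nitrogen bears a methyl group and an acetyl group. Now look at the breaks. Two ring bonds break, C6-N7 and N4-N3, and the drawing shows no new bond between atoms that began apart. What do those two breaks cut out? They cut out the neighbouring pair N7 and N3, which leave as dinitrogen, and you see N3-N7 drawn there as a triple bond. What remains on the furan? You have an open chain of C6, N8 and N4, with the methyl group on N4. C6-N8 is drawn as a triple bond in that product, N8 bears a formal positive charge and N4 a formal negative charge. Count the charges and you find each product neutral overall, like the reactant. A solvent model enters by single points alone, on the geometries optimised in the gas phase; one level serves throughout, B3LYP-D3(BJ)/def2-SVP, and the energies are electronic; the zero of every barrier is the reactant at its lowest located minimum. This step's barrier is 43.4 kcal/mol in the gas phase and 45.7 kcal/mol in a conductor-like polarizable continuum model of acetonitrile, a shift of +2.3 kcal/mol with the change of medium. Among the steps counted for the class, 274 in all, eight of ten shifts lie from +1.0 kcal/mol to +3.6 kcal/mol, around a median of +3.0 kcal/mol; this step belongs to those counted and lies within that span. With a further step of the class in view, to get the barrier in the conductor-like model of acetonitrile, add 3.0 kcal/mol to the one in the gas phase; the margin that goes with the estimate is 2.0 kcal/mol (so far does the span reach from its median); the margin speaks of the shift alone and leaves open whether the continuum model is right; with 2.0 kcal/mol of margin on 3.0 kcal/mol, eight cases of ten share the sign of the shift, while its size runs from +1.0 kcal/mol to +3.6 kcal/mol. Worked through for this step, 43.4 kcal/mol plus 3.0 kcal/mol equals 46.4 kcal/mol; the barrier computed in the conductor-like model of acetonitrile is 45.7 kcal/mol; the gap, 0.7 kcal/mol, lies inside the margin; had nothing been added, 2.3 kcal/mol would lie between the two.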